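An ethyl group on oxygen and a urea carbonyl on the neighbouring nitrogen flank the reacting atoms in `C[CH2:1][O:7][NH:4][C:9](N)=O>>C[CH2:1][N@@H+:4]([O-:7])[C:9](N)=O`. In this step a carbon-nitrogen bond forms and a carbon-oxygen bond breaks; the steps of its class, steps that start from one molecule, taken from two public data sets and computed anew, all share this pattern of bonds between the same elements. For the class it counts which bonds change and which of them share an atom, nothing else in the molecule; no member has more than 10 non-hydrogen atoms. The reactant, `C[CH2:1][O:7][NH:4][C:9](N)=O`, is a neutral urea with an ethoxy group on one of its two nitrogens. C1 is the methylene carbon of that ethyl group: it bears a methyl group and two hydrogens, and its one bond to a heteroatom runs to O7. O7 links C1 to N4, which carries one hydrogen and is joined to C9, the carbonyl carbon. C9 completes the urea with its carbonyl oxygen and a terminal amino group, so the nitrogen that receives the ethyl group is an acylated one as drawn. C1-N4 forms and C1-O7 breaks in the same step, and the ethyl group passes from O7 to its neighbour N4. The product, `C[CH2:1][N@@H+:4]([O-:7])[C:9](N)=O`, has the new C1-N4 bond. N4 now bears four substituents, namely the ethyl group, O7, the hydrogen and C9, together with a formal positive charge, and it is drawn as a defined stereocentre. O7 is now terminal and bears a formal negative charge. Gas phase, electronic energies, barriers from the minimum at the reactant end of the path; the geometries come from B3LYP-D3(BJ)/def2-SVP. Between B3LYP/def2-SVP and B3LYP-D3(BJ)/def2-SVP this step's barrier moves by -0.6 kcal/mol: from 74.8 kcal/mol to 74.2 kcal/mol. The 120 steps of its class computed alike show -0.8 kcal/mol in the median for that change, eight of ten between -1.8 kcal/mol and -0.2 kcal/mol: this step lies inside that span. The class's median move, -0.8 kcal/mol, is smaller than the allowance, so it is the allowance that counts; for a next step of this class computed alike, add the class's median to its barrier at B3LYP/def2-SVP and allow 1.0 kcal/mol either way for the barrier at B3LYP-D3(BJ)/def2-SVP: eight of ten or more of the counted steps lay inside. This step's own barriers, 74.8 kcal/mol at B3LYP/def2-SVP and 74.2 kcal/mol at B3LYP-D3(BJ)/def2-SVP, differ by 0.6 kcal/mol; once the median is added the distance is 0.2 kcal/mol (the sum: 74.0 kcal/mol): within the allowance. This step belongs to the 120 steps counted.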